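`CC[S@:4]([CH2:1][CH3:3])=[N:5]C(=O)c1ccco1`

The sulfur S4 carries two ethyl groups and a double bond to N5, and N5 carries an acyl group, a carbonyl attached to a furan ring. One ethyl group takes part: its methylene carbon C1 is bonded to S4, and its methyl carbon C3, next to C1, holds the hydrogen H3. The reaction as drawn is `CC[S@:4]([CH2:1][CH3:3])=[N:5]C(=O)c1ccco1>>[CH2:3]=[CH2:1].CC[S:4][NH:5]C(=O)c1ccco1`. As drawn, from left to right, this step is a syn elimination of a sulfilimine over five centres, the nitrogen taking the beta hydrogen, giving an alkene and a sulfenamide.

The drawing fixes the bond changes: H3-N5 forms, H3-C3 breaks and C1-S4 breaks, while C3-C1 rises to a double bond and S4-N5 drops to a single bond. The alkene `[CH2:3]=[CH2:1]` departs, and the sulfenamide `CC[S:4][NH:5]C(=O)c1ccco1` remains, with the other ethyl group on S4 and the former H3 on N5. This step passes a saddle point, and the height of that one point can be quoted as several numbers. How high is it? How far does the figure move from one kind of energy to the next? And from which minimum is the climb counted?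

Here the level is ωB97M-V/def2-TZVP//B3LYP-D3(BJ)/def2-SVP in the gas phase, energies are told in electronic energy and a barrier is measured from the reactant at its lowest located minimum, save where something else is named. The reference figure for the saddle point is a barrier of 35.5 kcal/mol at ωB97M-V/def2-TZVP//B3LYP-D3(BJ)/def2-SVP in the gas phase, in electronic energy, above the reactant at its lowest located minimum. Vibrations enter next, beginning with the zero-point term, and the calculation arrives at a barrier of 31.6 kcal/mol at ωB97M-V/def2-TZVP//B3LYP-D3(BJ)/def2-SVP in the gas phase, in electronic energy with zero-point energy, above the reactant at its lowest located minimum. Enthalpy is the next kind of energy, with a barrier of 31.4 kcal/mol at ωB97M-V/def2-TZVP//B3LYP-D3(BJ)/def2-SVP in the gas phase, in enthalpy, above the reactant at its lowest located minimum. Free energy comes after it, with a barrier of 31.4 kcal/mol at ωB97M-V/def2-TZVP//B3LYP-D3(BJ)/def2-SVP in the gas phase, in free energy (harmonic, 1 atm), above the reactant at its lowest located minimum.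

The soft vibrations call for a further choice. The treatment of low modes after Grimme gives each vibration an entropy between that of a harmonic oscillator and that of a free rotor, the closer to the rotor the softer the vibration, and leaves zero-point energy and enthalpy harmonic. This treatment brings a barrier of 31.6 kcal/mol at ωB97M-V/def2-TZVP//B3LYP-D3(BJ)/def2-SVP in the gas phase, in free energy (low modes after Grimme, 1 atm), above the reactant at its lowest located minimum. The standard state remains as the last choice. The harmonic treatment then stands at a barrier of 31.4 kcal/mol at ωB97M-V/def2-TZVP//B3LYP-D3(BJ)/def2-SVP in the gas phase, in free energy (harmonic, 1 M), above the reactant at its lowest located minimum. The treatment after Grimme stands at a barrier of 31.6 kcal/mol at ωB97M-V/def2-TZVP//B3LYP-D3(BJ)/def2-SVP in the gas phase, in free energy (low modes after Grimme, 1 M), above the reactant at its lowest located minimum.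

The same question can be put to the level of the geometries. At B3LYP-D3(BJ)/def2-SVP in the gas phase, electronic energy with zero-point energy in place of electronic energy lowers the barrier, counted from the reactant at its lowest located minimum, by 3.9 kcal/mol. At B3LYP-D3(BJ)/def2-SVP in the gas phase, free energy (low modes after Grimme, 1 M) in place of electronic energy lowers the barrier, counted from the reactant at its lowest located minimum, by 3.9 kcal/mol.

There remains the starting point of the count. The minimum at the reactant end of the path is a starting point of its own. The count from there gives a barrier of 33.5 kcal/mol at ωB97M-V/def2-TZVP//B3LYP-D3(BJ)/def2-SVP in the gas phase, in electronic energy, above the minimum at the reactant end of the path.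

Where does the step lead? The path shows a reaction energy of -2.4 kcal/mol at ωB97M-V/def2-TZVP//B3LYP-D3(BJ)/def2-SVP in the gas phase, in electronic energy, between the minima at the two ends of the path. The step has a reaction energy of -8.3 kcal/mol at B3LYP-D3(BJ)/def2-SVP in the gas phase, in electronic energy, between the minima at the two ends of the path.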